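In the reaction as drawn, `CC[C:7]1=[CH:8][CH2:1][N:2]=[N:3][C@@H:9]1C>>CC/[C:7]([CH:8]=[CH2:1])=[CH:9]\C.[N:2]#[N:3]`, an ethyl group sits on C7 and a methyl group on C9, while C1 is a methylene carbon and C8 carries one hydrogen. As drawn, from left to right, this step is a retro-Diels-Alder loss of dinitrogen from a 3,6-dihydropyridazine to a diene.

The reactant is a six-membered ring of four carbons and two nitrogens. Going round it one meets C7, C8, C1, N2, N3 and C9, and C9 is bonded back to C7. The ring holds two double bonds, C8-C7 and N3-N2, which are joined through the saturated carbons C1 and C9. Each nitrogen bears neither hydrogen nor substituent: N2 is bonded to C1 and N3 to C9. C9 carries a hydrogen and the methyl group and is the one stereocentre as drawn. Its neighbour C7 is the alkene carbon with the ethyl group, and the neighbour of C1 is the alkene carbon C8.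

Two bonds break in this step, C1-N2 and C9-N3, and these are the two links between the nitrogens and the carbon framework. N3-N2 rises to a triple bond, and the two nitrogen atoms leave as dinitrogen. Within the carbon framework, C8-C7 drops to a single bond, while C1-C8 and C7-C9 each rise to a double bond. The four carbons C1, C8, C7 and C9 stay linked in that sequence as the open-chain diene, in which C1 is a methylene end and C9 is an alkene carbon bearing its hydrogen and methyl group.

Both barriers are electronic energies in the gas phase, counted from the reactant at its lowest located minimum, on geometries from B3LYP-D3(BJ)/def2-SVP. The barrier of this step: 11.6 kcal/mol at M06-2X/def2-TZVP; 12.5 kcal/mol at ωB97M-V/def2-TZVP; the move, +0.9 kcal/mol. Eight of ten of the 326 steps of its class computed alike show a move between +0.9 kcal/mol and +1.5 kcal/mol, with a median of +1.1 kcal/mol: this step lies at the lower edge of that span. In eight of ten or more of these steps the class's median, added to the barrier at M06-2X/def2-TZVP, gave the barrier at ωB97M-V/def2-TZVP to within 0.4 kcal/mol: on a next step of the class computed alike allow for that much. On this step itself 11.6 kcal/mol with the median added gives 12.7 kcal/mol, 0.2 kcal/mol from the 12.5 kcal/mol at ωB97M-V/def2-TZVP: within that allowance.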